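Looking only at `CC(C)(C)[N+:7](=[CH2:4])[O-:8].N#C/[CH:6]=[CH:1]/C#N>>CC(C)(C)[N:7]1[CH2:4][C@H:6](C#N)[C@@H:1](C#N)[O:8]1`, how high is the barrier, and what does the transition state look like?

The forecaster thought at once of a nitrone that is nucleophilic at its carbon end (a mistake, since a nitrone's nucleophilic end is the oxygen), meeting an alkene that carries two cyano groups. Let us read what is drawn, and then we can go on with that thought. As drawn, from left to right, this step is a 1,3-dipolar cycloaddition of a nitrone to an alkene. Partner A is `[CH2:4]=[N+:7]([O-:8])C(C)(C)C`, which bears C4, N7 and O8, and partner B is `N#C/[CH:6]=[CH:1]/C#N`, which bears C1 and C6.

Partner A has a tert-butyl group on N7. N7 carries a double bond to the methylene carbon C4 and a single bond to O8, with a formal positive charge on nitrogen and a formal negative charge on oxygen. Partner B is a carbon-carbon double bond between C6 and C1, with one cyano group on each of these two carbons. In the product, two new bonds stand: C4-C6 forms and O8-C1 forms. C4-N7 drops to a single bond, and C6-C1 drops to a single bond. The product ring has five atoms, namely N7, C4, C6, C1 and O8, and each of C6 and C1 still bears its cyano group.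

Now back to the forecaster's line of thought. The forecaster reasoned that the main orbital interaction would run from the nitrone toward the alkene. It reasoned that this interaction should lower the barrier relative to an alkene without the cyano groups. The forecaster judged that the tert-butyl group on nitrogen would add some cost on the carbon side and none on the oxygen side. The forecaster concluded with a definite figure for the barrier above the complex of the two partners.

The forecaster expected the two new bonds to be unequal at the transition state. On the mistaken premise that carbon is the nitrone's nucleophilic end, the carbon-carbon bond should be the one driven by a nucleophilic carbon meeting an electrophilic alkene carbon, so the forecaster pictured it as the shorter of the two. The oxygen was wrongly thought to be the less nucleophilic terminus (it is the more nucleophilic), so the forecaster expected O8-C1 to stay the longer one. Both partial bonds should remain long relative to their final lengths, and the reaction should be exothermic, so the forecaster concluded that the transition state would be early.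

Let us turn to the calculation. The level is B3LYP-D3(BJ)/def2-TZVP//B3LYP-D3(BJ)/def2-SVP in the gas phase, the energies are given in free energy (harmonic, 1 atm) and a barrier is counted from the complex of the two partners, unless something else is named.

Start with the frontier orbitals of the two molecules. Here we meet the HOMO of partner A at -6.0 eV at B3LYP-D3(BJ)/def2-SVP and the LUMO of partner A at -0.6 eV at B3LYP-D3(BJ)/def2-SVP. On the other side stand the HOMO of partner B at -8.5 eV at B3LYP-D3(BJ)/def2-SVP and the LUMO of partner B at -3.2 eV at B3LYP-D3(BJ)/def2-SVP. Paired across the two molecules, the gap from the HOMO of partner A to the LUMO of partner B at B3LYP-D3(BJ)/def2-SVP, 2.8 eV, is smaller than the gap from the HOMO of partner B to the LUMO of partner A at B3LYP-D3(BJ)/def2-SVP, 8.0 eV.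

Next, the form of the path. The path runs in one stage. How high is that climb? The computed answer is a barrier of 16.5 kcal/mol in free energy (harmonic, 1 atm) above the complex of the two partners at B3LYP-D3(BJ)/def2-TZVP//B3LYP-D3(BJ)/def2-SVP in the gas phase. The blind forecast of 14.0 kcal/mol for the barrier in free energy (harmonic, 1 atm) above the complex of the two partners at B3LYP-D3(BJ)/def2-TZVP//B3LYP-D3(BJ)/def2-SVP in the gas phase came out 2.5 kcal/mol too low. For the step as a whole, the calculation has a -3.5 kcal/mol reaction energy in free energy (harmonic, 1 atm) between the minima at the two ends of the path at B3LYP-D3(BJ)/def2-TZVP//B3LYP-D3(BJ)/def2-SVP in the gas phase.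

Now we can look at the saddle point itself, beginning with the carbon-carbon contact. The optimised structure has C4-C6 at 2.03 Å at the transition state. The forecast of 2.20 Å for C4-C6 came out 0.17 Å too long. On the oxygen side we find O8-C1 at 2.01 Å. The forecast of 2.40 Å for O8-C1 came out 0.39 Å too long. For scale, the closed ring has C4-C6 at 1.57 Å at the product end of the path and O8-C1 at 1.43 Å.

Lengths are one measure, and we need one convention for the next. Charges are IAO charges and bond orders are Wiberg bond orders in the IAO basis, at B3LYP-D3(BJ)/def2-SVP. The two forming bonds appear as C4-C6 with a bond order of 0.49 at the transition state and O8-C1 with a bond order of 0.42. Inside the partners, the bonds in play stand at C4-N7 with a bond order of 1.32, C6-C1 with a bond order of 1.29 and N7-O8 with a bond order of 1.23.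

Charges can be followed on four of the reacting atoms. Partner A carries C4 with a charge of -0.25 e at the reactant end of the path and O8 with a charge of -0.50 e. The same two atoms then show C4 with a charge of -0.16 e at the transition state and O8 with a charge of -0.37 e. Partner B carries C6 with a charge of -0.17 e at the reactant end of the path and C1 with a charge of -0.10 e. Its two atoms then show C6 with a charge of -0.20 e at the transition state and C1 with a charge of -0.10 e.

Back to the two new bonds, this time as progress. C4-C6 stands at 50% of its change in bond order, and O8-C1 stands at 42% of its change in bond order. The two forming bonds have made 46% of their change in bond order on average. That leaves the position of the saddle point on the path. The blind forecast that the transition state would be early does not hold: the saddle point is central. For steps of this kind the more reliable ωB97M-V/def2-TZVP puts the reaction energy about 11 kcal/mol lower than B3LYP-D3(BJ)/def2-TZVP does, which would make it about -14 kcal/mol in free energy for this step.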